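`CC[C@]1(C)C[C@@:2]2(C)[N:4]=[N:3][C@@H:9]1[N:6]=[N:7]2`

C2 carries a methyl group, and its other neighbours are a methylene group, N4 and N7. C9 carries a hydrogen, and its other neighbours are N3, N6 and a quaternary carbon that bears a methyl and an ethyl group. That quaternary carbon is joined to the methylene group, so C2 and C9 are bridgeheads linked by three bridges of two atoms each: N3-N4, N6-N7 and the two carbons. The molecule is `CC[C@]1(C)C[C@]2(C)N=N[C@H]1N=N2`, and the reaction is `CC[C@]1(C)C[C@@:2]2(C)[N:4]=[N:3][C@@H:9]1[N:6]=[N:7]2>>CC[C@]1(C)C[C:2](C)=[N:4][N:3]=[CH:9]1.[N:6]#[N:7]`.

What must change can be read off the drawing. C2-N7 and N6-C9 break, and the two nitrogens N6 and N7 leave as `[N:6]#[N:7]`. N6-N7 rises to a triple bond. C2-N4 and C9-N3 each rise to a double bond, and N3-N4 drops to a single bond. What remains is `CC[C@@]1(C)C=NN=C(C)C1`, a six-membered ring in which the methylene group and the quaternary carbon stay as drawn.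

The two carbons that lose a nitrogen are unlike: one bears a methyl group, the other a hydrogen. Where on the path does the transition state lie, and how high is it? Do the two bonds change together or one after the other?

Two conventions are needed from here on. Unless something else is named, an energy here is an electronic energy at B3LYP-D3(BJ)/def2-SVP in the gas phase, and a barrier is counted from the minimum at the reactant end of the path. The bond orders are of Wiberg's kind, in the IAO basis and the charges are IAO charges.

The place to start is the reactant end of the path, with the two carbon-nitrogen bonds that must go. In the calculation, 1% into the stretch of the path in which the bonds change, the electronic energy at B3LYP-D3(BJ)/def2-SVP in the gas phase stands at 1.6 kcal/mol above the minimum at the reactant end of the path; C2-N7 is 1.54 Å long (bond order 0.90), N6-C9 is 1.51 Å long (0.93).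

Where is the top of the climb? The transition state lies at 30% of the stretch of the path in which the bonds change. The calculation puts the climb to this saddle point at a 9.9 kcal/mol barrier in electronic energy above the minimum at the reactant end of the path at B3LYP-D3(BJ)/def2-SVP in the gas phase. Beside it stands a 12.7 kcal/mol barrier in electronic energy above the minimum at the reactant end of the path at ωB97M-V/def2-TZVP//B3LYP-D3(BJ)/def2-SVP in the gas phase. Judged by how far the bond changes have come, the transition state is central.

How many stages does the path have? The path runs in one stage.

Beyond the saddle point, the same two bonds are the ones to look at. Further along, 52% into the stretch of the path in which the bonds change, the electronic energy at B3LYP-D3(BJ)/def2-SVP in the gas phase stands at 2.6 kcal/mol above the minimum at the reactant end of the path; C2-N7 is 2.07 Å long (bond order 0.24), N6-C9 is 2.01 Å long (0.28).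

One question remains open: how do the two bonds compare with each other? C2-N7 and N6-C9 are about equally far along at the transition state. Taken bond by bond, C2-N7 is half changed at 33% of the stretch of the path in which the bonds change, and N6-C9 is half changed at 37% of that stretch.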